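`CC(C)(C)O[C:3]1=[C:2](C(F)(F)F)[CH2:6][S:5](=O)(=O)[CH2:7]1`

We start at the whiteboard with what hangs on the ring. The reactant is a five-membered ring. Its sulfur, S5, carries two oxygens and stands between two methylene carbons, C6 and C7. C6 is bonded to C2, which bears the trifluoromethyl group. C7 is bonded to C3, which bears the tert-butoxy group. C2 and C3 share the ring's double bond, so both substituents sit on the alkene carbons and each stands next to one of the carbons bonded to sulfur.

Let us write the step out in full: `CC(C)(C)O[C:3]1=[C:2](C(F)(F)F)[CH2:6][S:5](=O)(=O)[CH2:7]1>>CC(C)(C)O[C:3]([C:2](C(F)(F)F)=[CH2:6])=[CH2:7].O=[S:5]=O`

As drawn, from left to right, this step is a cheletropic loss of sulfur dioxide from a 3-sulfolene to a diene.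

Now we read the bonds off the drawing. Two bonds break, C6-S5 and C7-S5, and S5 leaves with its two oxygens. C6-C2 rises to a double bond. C3-C7 rises to a double bond. C2-C3 drops to a single bond. C2 keeps its trifluoromethyl group and C3 keeps its tert-butoxy group, while C6 and C7 become the two methylene ends of the chain.

What could someone predict from this drawing alone? The forecaster reasoned that both carbon-sulfur bonds would break in one event through one transition state. Loss of one bond alone would leave a high-energy open-chain biradical or zwitterion. The forecaster argued that such a species would have no reason to exist as a minimum.

The forecaster also pictured the two bonds as unequal. It reasoned that stretching C6-S5 would spread allyl-like radical character over C6, C2 and C3. The oxygen on the terminus C3 should stabilise that character well. Stretching C7-S5 would put the oxygen on the central carbon of such a system, where it should help much less. So C6-S5 should lengthen ahead of C7-S5.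

For the height of the barrier, the forecaster reasoned from the two partly broken carbon-sulfur bonds. It thought the reaction would need heating. The forecaster expected a central transition state, with both bonds stretched and the sulfur dioxide still unreleased.

Now we leave the drawing and walk the path. Before any energy goes on the board, we fix our terms: the level is B3LYP-D3(BJ)/def2-SVP in the gas phase and the energies are given in electronic energy, unless something else is named; a barrier is counted from the minimum at the reactant end of the path. One more term belongs beside it: bond orders are Wiberg bond orders in the IAO basis.

Our attention stays on the two bonds to sulfur, and we make our opening stop on the way up. 26% into the stretch of the path in which the bonds change, the electronic energy at B3LYP-D3(BJ)/def2-SVP in the gas phase stands at 15.1 kcal/mol above the minimum at the reactant end of the path; C6-S5 is 2.15 Å long (bond order 0.53), C7-S5 is 1.94 Å long (0.65).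

Where does the transition state lie? The transition state comes at 46% of the stretch of the path in which the bonds change. The top of the path stands as a 19.7 kcal/mol barrier in electronic energy above the minimum at the reactant end of the path at B3LYP-D3(BJ)/def2-SVP in the gas phase. Right beside it we write a 33.8 kcal/mol barrier in electronic energy above the minimum at the reactant end of the path at ωB97M-V/def2-TZVP//B3LYP-D3(BJ)/def2-SVP in the gas phase.

Let us take stock of the height at the top. The blind forecast of 33.0 kcal/mol for the barrier in electronic energy above the minimum at the reactant end of the path at B3LYP-D3(BJ)/def2-SVP in the gas phase came out 13.3 kcal/mol too high. Turning to its place on the path, the blind forecast that the transition state would be central holds: judged by how far the bond changes have come, the transition state is central. The forecast that the path would run in one stage holds: the path runs in one stage.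

And do the two bonds to sulfur change together or one after the other? At the top of the path, C6-S5 is further along than C7-S5 at the transition state. We mark each bond's own progress on the board: C6-S5 is half changed at 39% of the stretch of the path in which the bonds change, and C7-S5 is half changed at 54% of that stretch. As to the sequence, the blind forecast that C6-S5 would change before C7-S5 along the path has the numbers leaning in its favour: they put C6-S5 ahead, though not by enough on every measure for a firm call.

Past the top, we look at the same two bonds once more, now on the way down. 76% into the stretch of the path in which the bonds change, the electronic energy at B3LYP-D3(BJ)/def2-SVP in the gas phase stands at 12.3 kcal/mol above the minimum at the reactant end of the path; C6-S5 is 2.77 Å long (bond order 0.07), C7-S5 is 2.47 Å long (0.19).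

The point at 76% of that stretch is not the path's end: its energy stands 11.4 kcal/mol above the minimum at the product end of the path. The step as a whole comes out with a 0.9 kcal/mol reaction energy in electronic energy between the minima at the two ends of the path at B3LYP-D3(BJ)/def2-SVP in the gas phase. B3LYP-D3(BJ)/def2-SVP puts this step's reaction energy too low: on the same geometries ωB97M-V/def2-TZVP gives +12.7 kcal/mol.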